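`C[Se@@:2](=[O:9])[CH2:6]/[CH:3]=[CH:7]/c1ccccc1Cl>>C[Se:2][O:9][C@H:7](c1ccccc1Cl)[CH:3]=[CH2:6]`

`C[Se@@:2](=[O:9])[CH2:6]/[CH:3]=[CH:7]/c1ccco1>>C[Se:2][O:9][C@H:7](c1ccco1)[CH:3]=[CH2:6]`

The pair shown is made of two reactions of a single class: each time, from left to right as drawn, a [2,3]-sigmatropic rearrangement of an allylic sulfoxide or selenoxide (the Mislow-Evans type).

The single change between the two structures is the group on C7: a 2-chlorophenyl group in the 2-chlorophenyl member, a 2-furyl group in the 2-furyl member. On the left-hand side of each reaction stands a selenoxide in which Se2 carries a methyl group, the doubly bonded oxygen O9 and the methylene carbon C6. C6 leads on to C3, and C3 is doubly bonded to C7. On the right-hand side stands an open chain in which the methyl-bearing Se2 is singly bonded to O9. O9 is bonded to C7, and C7 carries a vinyl group made up of C3 and the terminal carbon C6.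

In both reactions C7-O9 forms and C6-Se2 breaks. C3-C6 rises to a double bond. C7-C3 drops to a single bond, and Se2-O9 drops to a single bond. The changed group is bonded directly to C7 on each side, and C7 is one of the atoms whose bonds change. On the left-hand side C7 is an end of the carbon-carbon double bond; on the right-hand side it is the carbon that bears O9. In the 2-chlorophenyl member the chlorine stands on the ring carbon next to the one bonded to C7. In the 2-furyl member the ring oxygen occupies that neighbouring position.

Both reaction energies are defined alike: the difference between the reactant and the product, each at its lowest located minimum, with the left-hand side subtracted; structures are not part of the comparison: reactants and products are the gas-phase ones in both media; only the medium changes; the reaction energies stay electronic and at B3LYP-D3(BJ)/def2-SVP; lower means more negative or less positive, and a lower member is named only where the two differ by more than 1.0 kcal/mol. Taken in the gas phase, the reaction energy is -15.9 kcal/mol in the 2-chlorophenyl member's case and -9.5 kcal/mol in the 2-furyl member's; the difference comes to 6.4 kcal/mol, and the lower value belongs to the 2-chlorophenyl member. For the reaction energy in a conductor-like polarizable continuum model of toluene the calculation returns -13.2 kcal/mol for the 2-chlorophenyl member and -7.3 kcal/mol for the 2-furyl member, so that the 2-chlorophenyl member lies 5.9 kcal/mol lower. The difference, the 2-furyl member's reaction energy less the 2-chlorophenyl member's, is itself a reaction energy: that of a formal exchange, the 2-furyl member's reaction run forwards and the 2-chlorophenyl member's run backwards. From the gas phase to the conductor-like model of toluene, +2.7 kcal/mol is the shift of the 2-chlorophenyl member's reaction energy and +2.2 kcal/mol that of the 2-furyl member's; the difference reads +6.4 kcal/mol in the gas phase and +5.9 kcal/mol in the conductor-like model of toluene and so changes by 0.5 kcal/mol. For 66 counted pairs from 59 reactions of the class, this change of medium shifts a reaction energy by 2.4 kcal/mol and the difference within a pair by 0.2 kcal/mol, median sizes; in eight pairs out of ten the difference changes by at most 0.5 kcal/mol; ranking is possible in the gas phase for 39 pairs: in the conductor-like model of toluene the ranking comes out the same in 29, opposite in none, too close to call in 10; this pair was itself counted for the class. On a further pair from this class, estimate the difference in the conductor-like model of toluene by the one in the gas phase; eight times out of ten the two lie within 0.5 kcal/mol; the ranking is kept in 29 of 39 ranked pairs; single reaction energies are shifted at least twice as much, 2.4 kcal/mol against 0.2 kcal/mol in the median; whether the continuum model is right in itself, these counts do not say. This pair's own difference changes by 0.5 kcal/mol between the two settings, within the rule's 0.5 kcal/mol; and the 2-chlorophenyl member keeps the lower reaction energy from the gas phase to the conductor-like model of toluene.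

How often such an estimate holds was counted on some computed cases of the class; for further cases it may hold less often.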